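In `COC(=O)[C:4]1=[CH:9][CH:3]=[CH:6]C1.C1COC([CH:1]=[O:5])O1>>COC(=O)[C@@:4]12C[C@@H:6]([CH:3]=[CH:9]1)[C@H:1](C1OCCO1)[O:5]2`, an ester group sits on C4 and a ring methylene lies next to it, while C6 bears hydrogen and neighbours that same methylene. C1 carries a dioxolane ring and is double-bonded to O5. Two bonds form, C6-C1 and C4-O5. C1-O5 drops to a single bond, C9-C4 and C6-C3 each drop to a single bond, and C3-C9 rises to a double bond. The step drawn here, read from left to right, is a hetero-Diels-Alder reaction of a diene with a heterodienophile. The saddle point discussed here is exo, with the ester carbonyl s-trans to the C9-C4 double bond and with the reacting atoms in a ring of six atoms.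

From the structures, the forecaster reasoned that the strong, polarised carbon-oxygen pi bond would overlap poorly with a diene terminus. The forecaster argued that the ester on C4 would lower the diene's occupied frontier orbital and work against a normal-demand pairing with the carbonyl. The acetal carbon should make C1 somewhat more electrophilic. The forecaster mistakenly reasoned that C4 would best stabilise positive character as O5 bound to it, though the electron-withdrawing ester destabilises positive charge on that carbon. For the reaction energy, the forecaster assumed that two pi bonds would become two sigma bonds, and it expected the strong carbonyl pi bond and the lost ester conjugation to reduce the payoff. It expected a downhill step.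

In what comes next, energies are given in electronic energy at ωB97M-V/def2-TZVP//B3LYP-D3(BJ)/def2-SVP in the gas phase and a barrier is counted from the separated molecules, unless something else is named. The calculation arrives at a barrier that comes to 18.2 kcal/mol in electronic energy above the separated molecules at ωB97M-V/def2-TZVP//B3LYP-D3(BJ)/def2-SVP in the gas phase. On the height of this saddle point, the blind forecast of 27.0 kcal/mol for the barrier in electronic energy above the separated molecules at ωB97M-V/def2-TZVP//B3LYP-D3(BJ)/def2-SVP in the gas phase lies 8.8 kcal/mol over the calculated value.

Zero-point energy comes in next, with a barrier that comes to 20.6 kcal/mol in electronic energy with zero-point energy above the separated molecules at ωB97M-V/def2-TZVP//B3LYP-D3(BJ)/def2-SVP in the gas phase. Enthalpy brings a barrier that comes to 19.6 kcal/mol in enthalpy above the separated molecules at ωB97M-V/def2-TZVP//B3LYP-D3(BJ)/def2-SVP in the gas phase. The free energy of activation is the free-energy gap between the saddle point and the starting molecules at a given temperature and standard state, the quantity that enters a rate expression. Here the harmonic treatment yields a barrier that comes to 35.1 kcal/mol in free energy (harmonic, 1 atm) above the separated molecules at ωB97M-V/def2-TZVP//B3LYP-D3(BJ)/def2-SVP in the gas phase. At B3LYP-D3(BJ)/def2-SVP in the gas phase, free energy (harmonic, 1 atm) in place of electronic energy raises the barrier, counted from the separated molecules, by 16.9 kcal/mol. A different treatment of the low modes leads to a barrier that comes to 35.4 kcal/mol in free energy (low modes after Grimme, 1 atm) above the separated molecules at ωB97M-V/def2-TZVP//B3LYP-D3(BJ)/def2-SVP in the gas phase. A change of standard state gives a barrier that comes to 33.2 kcal/mol in free energy (harmonic, 1 M) above the separated molecules at ωB97M-V/def2-TZVP//B3LYP-D3(BJ)/def2-SVP in the gas phase. Both changes at once yield a barrier that comes to 33.5 kcal/mol in free energy (low modes after Grimme, 1 M) above the separated molecules at ωB97M-V/def2-TZVP//B3LYP-D3(BJ)/def2-SVP in the gas phase.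

Two partners offer two zeros for the count: the separated molecules and the complex that they form. The second zero yields a barrier that comes to 24.6 kcal/mol in electronic energy above the complex of the two partners at ωB97M-V/def2-TZVP//B3LYP-D3(BJ)/def2-SVP in the gas phase. Its free-energy counterpart is a barrier that comes to 29.2 kcal/mol in free energy (harmonic, 1 atm) above the complex of the two partners at ωB97M-V/def2-TZVP//B3LYP-D3(BJ)/def2-SVP in the gas phase. Counted from the complex of the two partners the barrier in electronic energy at B3LYP-D3(BJ)/def2-SVP in the gas phase is 10.6 kcal/mol higher than counted from the separated molecules. One caution: in a basis of this size each partner borrows the other's basis functions once the two are close, which lowers the complex and the transition state by a few kcal/mol against the separated molecules (basis-set superposition).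

The step ends with a reaction energy of -12.2 kcal/mol in electronic energy between the separate, relaxed molecules of the two sides at ωB97M-V/def2-TZVP//B3LYP-D3(BJ)/def2-SVP in the gas phase. The blind forecast of -14.0 kcal/mol for the reaction energy in electronic energy between the separate, relaxed molecules of the two sides at ωB97M-V/def2-TZVP//B3LYP-D3(BJ)/def2-SVP in the gas phase lies 1.8 kcal/mol under the calculated value and counts as a hit. The path has a reaction energy of -5.7 kcal/mol in electronic energy between the minima at the two ends of the path at ωB97M-V/def2-TZVP//B3LYP-D3(BJ)/def2-SVP in the gas phase. The same two minima show a reaction energy of 0.2 kcal/mol in electronic energy between the minima at the two ends of the path at B3LYP-D3(BJ)/def2-SVP in the gas phase.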